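What happens at the transition state of the step `C[C:4](=[CH2:1])[O:2][CH2:5]/[CH:9]=[CH:7]/c1ccc(F)cc1>>C[C:4]([CH2:1][C@@H:7](c1ccc(F)cc1)[CH:9]=[CH2:5])=[O:2]`, and what does it cost?

The forecaster pictured six atoms joined in one cyclic array. That is a good place for us to begin as well, with nothing in hand but the two structures.

The step drawn here, read from left to right, is a Claisen-type [3,3]-sigmatropic rearrangement of an allyl vinyl or allyl aryl ether, sulfide or amine.

Let us read the drawing slowly, atom by atom. On the left, C4 carries a methyl group. It is joined to C1 by a double bond and to O2 by a single bond. O2 is joined to C5, a methylene carbon, and C5 is joined to C9. C9 is joined to C7 by a double bond, and C7 carries the fluorophenyl ring. Walk from C1 through C4, O2, C5 and C9 to C7 and you have passed all six atoms of the array, with C1 and C7 at its two ends.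

Now compare the right side. C1-C7 forms and O2-C5 breaks, so the chain closes and opens in the same step. C4-O2 rises to a double bond, which gives the ketone. C5-C9 rises to a double bond, which gives a terminal alkene. C1-C4 drops to a single bond, and so does C9-C7. In the product C7 has only single bonds. The path you are asking about is a boat: at the saddle point the six atoms of the ring in which the bonds form and break lie roughly as in the boat form of cyclohexane, not as in its chair form.

So what should such a step cost, and what should its transition state look like? The forecaster reasoned that a boat would suffer from eclipsing along the developing ring. It also reasoned that the two pi systems would lie over one another there. The forecaster expected the methyl group on C4 to help the carbonyl form and to lower the barrier somewhat. The fluorophenyl ring was expected to work the other way. The forecaster argued that its conjugation with the C7-C9 double bond would be lost as C7 became tetrahedral. The forecaster inferred that this ring should also shift the transition state toward a more dissociative structure. It pictured the carbon-oxygen bond well stretched and the new carbon-carbon bond somewhat longer still. The forecaster guessed a value for the barrier and a length for each of these two bonds. The forecaster concluded that the transition state would be central, balanced between the two sides.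

Now we can turn to the calculation, and a convention comes with it: energies are given in electronic energy at ωB97M-V/def2-TZVP//B3LYP-D3(BJ)/def2-SVP in the gas phase and a barrier is counted from the reactant at its lowest located minimum, unless something else is named.

Start with the height of the step. The calculation gives a 35.3 kcal/mol barrier at ωB97M-V/def2-TZVP//B3LYP-D3(BJ)/def2-SVP in the gas phase, in electronic energy, above the reactant at its lowest located minimum. The blind forecast of 31.0 kcal/mol for the barrier in electronic energy above the reactant at its lowest located minimum at ωB97M-V/def2-TZVP//B3LYP-D3(BJ)/def2-SVP in the gas phase proved 4.3 kcal/mol too low. The step as a whole comes with a -17.4 kcal/mol reaction energy at ωB97M-V/def2-TZVP//B3LYP-D3(BJ)/def2-SVP in the gas phase, in electronic energy, between the reactant and the product, each at its lowest located minimum.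

Next comes the geometry at the top of the climb. This structure is a saddle point with a single imaginary frequency of 376i cm-1. For the bond that forms, the path ends with C1-C7 at 1.56 Å at the product end of the path, and the transition state has C1-C7 at 2.45 Å at the transition state. The forecast of 2.30 Å for C1-C7 proved 0.15 Å too short, which counts as a hit. The bond that breaks has O2-C5 at 1.42 Å at the reactant end of the path and O2-C5 at 2.02 Å at the transition state. The forecast of 1.97 Å for O2-C5 proved 0.05 Å too short, which counts as a hit.

Lengths are one view of the saddle point, and electrons give another, so we need one more convention: by bond order is meant the Wiberg bond order in the IAO basis, by charge the IAO charge, at B3LYP-D3(BJ)/def2-SVP. The two bonds drawn as forming and breaking have C1-C7 with a bond order of 0.27 at the transition state and O2-C5 with a bond order of 0.36. Around C4 the optimised structure has C4-O2 with a bond order of 1.40 and C1-C4 with a bond order of 1.47. Around C9 stand C5-C9 with a bond order of 1.46 and C9-C7 with a bond order of 1.44. The oxygen of the breaking bond shows a charge of -0.34 e on O2 at the reactant end of the path and a charge of -0.45 e on O2 at the transition state. Its partner shows a charge of -0.04 e on C5 at the reactant end of the path and a charge of -0.14 e on C5 at the transition state.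

Now look at the motion through the saddle point: of the stretching of the two forming and breaking bonds in the imaginary mode, O2-C5 makes up 61%. Along the path the bonds change in one stage, and along the path O2-C5 changes before C1-C7. How far has each bond come? C1-C7 stands at 28% of its change in bond order at the transition state, and O2-C5 stands at 63% of its change in bond order. On average the two forming and breaking bonds stand at 46% of their change in bond order. That leaves the position of the saddle point on the path. The blind forecast that the transition state would be central holds: the transition state is central.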